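The pentafluorophenyl member: `C[C@@H:3]1[C:8](=O)[CH:5]=[C:6]1c1c(F)c(F)c(F)c(F)c1F>>C/[CH:3]=[C:6](/c1c(F)c(F)c(F)c(F)c1F)[CH:5]=[C:8]=O`. The cyclobutyl member: `C[C@@H:3]1[C:8](=O)[CH:5]=[C:6]1C1CCC1>>C/[CH:3]=[C:6](/C1CCC1)[CH:5]=[C:8]=O`. As drawn, from left to right, either reaction is an electrocyclic ring opening of a cyclobutenone to a vinylketene.

The single change between the two structures is the group on C6: the pentafluorophenyl member has a pentafluorophenyl group there, the cyclobutyl member a cyclobutyl group. The first is a benzene ring carrying five fluorine atoms; the second is a saturated four-membered carbon ring. One description covers everything else in the drawing. Each reactant is a cyclobutenone, a four-membered carbon ring holding a ketone and one double bond. Reading round the ring by label: C3 carries a methyl group and a hydrogen, C8 is the carbonyl carbon, C5 carries a hydrogen, and C5-C6 is the ring double bond. The bond that breaks is C8-C3, and that opens the ring. No new connection between atoms appears. In the same step C5-C6 drops to a single bond, C8-C5 rises to a double bond, and C6-C3 rises to a double bond. Note for later: the varied group sits directly on C6. C6 is no end of the breaking bond; it is the neighbour of C3, and C5-C6 and C6-C3 are the two bonds at C6 whose drawn order changes. Each product is an open-chain vinylketene: C8 is double-bonded to C5 and to its oxygen, C3 is an alkene carbon bearing the methyl group and double-bonded to C6, and the varied group stays on C6.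

One set of geometries, from B3LYP-D3(BJ)/def2-SVP, serves both levels; which barrier is the lower is said only for gaps over 1.0 kcal/mol; the kind of energy and the medium stay the same throughout: electronic energy, in the gas phase; a barrier means, for both members, the height above the reactant at its lowest located minimum. At M06-2X/def2-TZVP the calculation gives 32.8 kcal/mol for the pentafluorophenyl member and 31.8 kcal/mol for the cyclobutyl member: the two lie 1.0 kcal/mol apart, too close to call. For the pentafluorophenyl member the barrier at ωB97M-V/def2-TZVP is 33.7 kcal/mol, for the cyclobutyl member it is 32.5 kcal/mol, a gap of 1.2 kcal/mol with the cyclobutyl member as the lower. Going from M06-2X/def2-TZVP to ωB97M-V/def2-TZVP, the barrier of the pentafluorophenyl member moves by +0.9 kcal/mol, that of the cyclobutyl member by +0.7 kcal/mol; with its sign, as the cyclobutyl member's barrier less the pentafluorophenyl member's, the gap reads -1.0 kcal/mol and then -1.2 kcal/mol: a move of 0.2 kcal/mol. Over 350 counted pairs, made of 307 reactions of this class, the same change of level moves a barrier by 0.8 kcal/mol in the median and a pair's gap by 0.2 kcal/mol, sizes without sign; eight of ten gaps move by 0.4 kcal/mol or less; the order that is called at M06-2X/def2-TZVP, in 223 pairs, stands at ωB97M-V/def2-TZVP in 205, is turned round in none and is too close to call in 18; the count takes in this pair too. If a further pair of this class is in question, the gap at M06-2X/def2-TZVP carries over to ωB97M-V/def2-TZVP as it is, within 0.4 kcal/mol in eight cases of ten; a single barrier is another matter: its median move, 0.8 kcal/mol, is at least twice the gap's, 0.2 kcal/mol; how true either level is lies outside these numbers. For this pair the gap's move is 0.2 kcal/mol: within the 0.4 kcal/mol that covers eight cases of ten; at M06-2X/def2-TZVP the two are too close to call; at ωB97M-V/def2-TZVP the cyclobutyl member has the lower barrier.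

How often such an estimate holds was counted on some computed cases of the class; for further cases it may hold less often.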